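`Clc1cccc(/[CH:1]=[CH:3]\[CH2:8][O:4][C:7]#[N:2])c1>>Clc1cccc([C@H:1]([N:2]=[C:7]=[O:4])[CH:3]=[CH2:8])c1`

`C1CCC(/[CH:1]=[CH:3]\[CH2:8][O:4][C:7]#[N:2])C1>>C1CCC([C@@H:1]([N:2]=[C:7]=[O:4])[CH:3]=[CH2:8])C1`

Taken from left to right as drawn, the one reaction is a [3,3]-sigmatropic rearrangement of an allylic cyanate or thiocyanate to an isocyanate or isothiocyanate and so is the other.

The two reactions differ at one position, the group on C1: a phenyl ring bearing chlorine in the 3-chlorophenyl member, a saturated five-membered carbon ring in the cyclopentyl member. On the left-hand side of each reaction stands an open chain of three carbons, C1, C3 and C8, with a double bond between C1 and C3; C8 carries O4, and O4 carries C7, which ends in a triple bond to N2. On the right-hand side, C1 carries the isocyanate group through N2, and C8 is a terminal methylene. In both members the right-hand side has a new bond, N2-C1, and has lost O4-C8. In the carbon chain, C3-C1 drops to a single bond and C8-C3 rises to a double bond; in the other chain, N2-C7 drops to a double bond and C7-O4 rises to a double bond. The changed group is attached directly to C1 on both sides, an atom whose bonds change: on the left, C1 is a doubly bonded carbon; on the right, it carries hydrogen, N2 and C3. C1 and C3 separate the group from C8. In the 3-chlorophenyl member the chlorine lies further off, meta to the ring carbon attached to C1.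

Right-hand side less left-hand side, taken between the reactant and the product, each at its lowest located minimum: that is either member's reaction energy; the same structures, those optimised in the gas phase, are used in both media; the reaction energies compared are electronic ones, from the single level B3LYP-D3(BJ)/def2-SVP; reaction energies are ranked with their signs, the more negative being the lower, and not ranked at 1.0 kcal/mol or less apart. In the gas phase the reaction energy of the 3-chlorophenyl member is -27.7 kcal/mol and that of the cyclopentyl member -30.2 kcal/mol: the cyclopentyl member is lower in reaction energy by 2.5 kcal/mol. In a conductor-like polarizable continuum model of toluene, -26.2 kcal/mol is computed as the reaction energy of the 3-chlorophenyl member, -28.6 kcal/mol as that of the cyclopentyl member; the two differ by 2.4 kcal/mol, with the cyclopentyl member the lower. Subtracting the 3-chlorophenyl member's reaction energy from the cyclopentyl member's gives the energy of a formal exchange: the cyclopentyl member's reaction forwards, the 3-chlorophenyl member's backwards. The step from the gas phase to the conductor-like model of toluene changes the reaction energy of the 3-chlorophenyl member by +1.5 kcal/mol and that of the cyclopentyl member by +1.6 kcal/mol; the difference was -2.5 kcal/mol and becomes -2.4 kcal/mol: a change of 0.1 kcal/mol. Within the class (205 counted pairs from 147 reactions), one reaction energy shifts by 1.5 kcal/mol and a pair's difference by 0.2 kcal/mol (median sizes); in eight pairs out of ten the difference changes by 0.5 kcal/mol at most; ranking is possible in the gas phase for 151 pairs: in the conductor-like model of toluene the ranking comes out the same in 143, opposite in none, too close to call in 8; that count includes this pair. If the pair is a new one of this class, no correction is applied: the difference in the gas phase is taken over in the conductor-like model of toluene, and eight times out of ten that misses by 0.5 kcal/mol or less; the lower member stays the lower in 143 of 151 pairs that can be ranked; for a single reaction energy the median shift is 1.5 kcal/mol, two times the difference's 0.2 kcal/mol or more; what is measured is the change of medium, not the error of the continuum model. Held against that rule, this pair's difference changes by 0.1 kcal/mol, within the rule's 0.5 kcal/mol; the cyclopentyl member stays the lower member, in the gas phase and in the conductor-like model of toluene.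

How often such an estimate holds was counted on some computed cases of the class; for further cases it may hold less often.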